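`C[Si](C)(C)C[C:1](C)=[O+:6][BH3-:4]`

Carbon C1 carries a methyl group and a trimethylsilylmethyl group, and it is double-bonded to O6. O6 has a positive formal charge and is bound to B4. B4 has a negative formal charge and holds three hydrogens, H4 among them. The step as drawn is `C[Si](C)(C)C[C:1](C)=[O+:6][BH3-:4]>>C[Si](C)(C)C[C@@H:1](C)[O:6][BH2:4]`.

The step drawn here, read from left to right, is a hydride shift from boron to carbon in the Lewis adduct of a borane and a carbonyl compound.

Which bonds have to change? H4-C1 forms, B4-H4 breaks and C1-O6 drops to a single bond.

What could be expected from these structures alone? The forecaster reasoned that the positive charge on O6 made C1 strongly electrophilic. It reasoned that the hydride had only a short way to travel and that the boron-oxygen bond would strengthen along the way. The forecaster expected a fast shift. It also argued that a weak boron-hydrogen bond and a carbon-oxygen pi bond would give way to a strong carbon-hydrogen bond and a strong covalent boron-oxygen bond. The loss of the charge separation should add to this, and the step should be strongly exothermic.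

How high is the barrier? What follows is electronic energy at ωB97M-V/def2-TZVP on geometries from B3LYP-D3(BJ)/def2-SVP in the gas phase wherever nothing else is named, with each barrier counted from the reactant at its lowest located minimum. The calculation finds a barrier in electronic energy above the reactant at its lowest located minimum at ωB97M-V/def2-TZVP//B3LYP-D3(BJ)/def2-SVP in the gas phase that comes to 16.1 kcal/mol. The blind forecast of 14.0 kcal/mol for the barrier in electronic energy above the reactant at its lowest located minimum at ωB97M-V/def2-TZVP//B3LYP-D3(BJ)/def2-SVP in the gas phase lies 2.1 kcal/mol under the calculated value.

What do the other kinds of energy make of the same saddle point? The first correction brings a barrier in electronic energy with zero-point energy above the reactant at its lowest located minimum at ωB97M-V/def2-TZVP//B3LYP-D3(BJ)/def2-SVP in the gas phase that comes to 14.9 kcal/mol.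

The enthalpy of activation is the heat content of the saddle point minus that of the reactant, with vibrational energy counted in. The next step along the list is a barrier in enthalpy above the reactant at its lowest located minimum at ωB97M-V/def2-TZVP//B3LYP-D3(BJ)/def2-SVP in the gas phase that comes to 14.7 kcal/mol. Then comes a barrier in free energy (harmonic, 1 atm) above the reactant at its lowest located minimum at ωB97M-V/def2-TZVP//B3LYP-D3(BJ)/def2-SVP in the gas phase that comes to 14.7 kcal/mol. The treatment of the low modes leads to a barrier in free energy (low modes after Grimme, 1 atm) above the reactant at its lowest located minimum at ωB97M-V/def2-TZVP//B3LYP-D3(BJ)/def2-SVP in the gas phase that comes to 15.0 kcal/mol.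

What of the standard state? The harmonic count stands at a barrier in free energy (harmonic, 1 M) above the reactant at its lowest located minimum at ωB97M-V/def2-TZVP//B3LYP-D3(BJ)/def2-SVP in the gas phase that comes to 14.7 kcal/mol. The count with the treated low modes stands at a barrier in free energy (low modes after Grimme, 1 M) above the reactant at its lowest located minimum at ωB97M-V/def2-TZVP//B3LYP-D3(BJ)/def2-SVP in the gas phase that comes to 15.0 kcal/mol.

From where is the barrier counted? Every value so far starts from the reactant at its lowest located minimum. The minimum at the reactant end of the path is a starting point of its own, and from it the climb is a barrier in electronic energy above the minimum at the reactant end of the path at ωB97M-V/def2-TZVP//B3LYP-D3(BJ)/def2-SVP in the gas phase that comes to 15.3 kcal/mol.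

Where does the step lead? The step has a reaction energy in electronic energy between the minima at the two ends of the path at ωB97M-V/def2-TZVP//B3LYP-D3(BJ)/def2-SVP in the gas phase that comes to -26.1 kcal/mol. The geometry calculation has a reaction energy in electronic energy between the minima at the two ends of the path at B3LYP-D3(BJ)/def2-SVP in the gas phase that comes to -26.0 kcal/mol. The step also shows a reaction energy in electronic energy between the separate, relaxed molecules of the two sides at ωB97M-V/def2-TZVP//B3LYP-D3(BJ)/def2-SVP in the gas phase that comes to -25.9 kcal/mol. The blind forecast of -30.0 kcal/mol for the reaction energy in electronic energy between the separate, relaxed molecules of the two sides at ωB97M-V/def2-TZVP//B3LYP-D3(BJ)/def2-SVP in the gas phase lies 4.1 kcal/mol under the calculated value.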